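`C1C[N+:3]([O-:6])=[CH:8]C1.C1COC([C:2]#[CH:4])O1`

The ring in which the bonds change at the transition state has five atoms, C8, N3, O6, C4 and C2, and the reaction as drawn shows where each comes from: `C1C[N+:3]([O-:6])=[CH:8]C1.C1COC([C:2]#[CH:4])O1>>C1C[N:3]2[O:6][CH:4]=[C:2](C3OCCO3)[C@H:8]2C1`. The step drawn here, read from left to right, is a 1,3-dipolar cycloaddition of a nitrone to an alkyne. In the first partner, `[O-:6][N+:3]1=[CH:8]CCC1`, N3 carries O6 and a double bond to C8; N3 has the formal positive charge and O6 the negative one. In the second partner, `[CH:4]#[C:2]C1OCCO1`, the triple bond C2-C4 ends in a hydrogen on C4, and C2 carries a ring with two oxygens. Two bonds form, C8-C2 and O6-C4, and C8-N3 drops to a single bond while C2-C4 drops to a double bond.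

How high is the barrier of this step? How far does that figure move when the kind of energy changes, and how far when the same geometries are taken to other levels? The setting, unless another is named: electronic energy, ωB97M-V/def2-TZVP//B3LYP-D3(BJ)/def2-SVP, the gas phase, with a barrier measured from the complex of the two partners. The calculation finds a barrier that comes to 17.4 kcal/mol above the complex of the two partners, in electronic energy at ωB97M-V/def2-TZVP//B3LYP-D3(BJ)/def2-SVP in the gas phase.

With the zero-point term included, the saddle point stands at a barrier that comes to 17.8 kcal/mol above the complex of the two partners, in electronic energy with zero-point energy at ωB97M-V/def2-TZVP//B3LYP-D3(BJ)/def2-SVP in the gas phase. The enthalpy of the same saddle point shows a barrier that comes to 16.9 kcal/mol above the complex of the two partners, in enthalpy at ωB97M-V/def2-TZVP//B3LYP-D3(BJ)/def2-SVP in the gas phase. The next quantity is the one that enters the rate of a step. Passing to free energy, the harmonic treatment of the vibrations gives a barrier that comes to 20.1 kcal/mol above the complex of the two partners, in free energy (harmonic, 1 atm) at ωB97M-V/def2-TZVP//B3LYP-D3(BJ)/def2-SVP in the gas phase. With the low modes after Grimme, the saddle point has a barrier that comes to 19.2 kcal/mol above the complex of the two partners, in free energy (low modes after Grimme, 1 atm) at ωB97M-V/def2-TZVP//B3LYP-D3(BJ)/def2-SVP in the gas phase. On the molar standard state, the harmonic treatment has a barrier that comes to 20.1 kcal/mol above the complex of the two partners, in free energy (harmonic, 1 M) at ωB97M-V/def2-TZVP//B3LYP-D3(BJ)/def2-SVP in the gas phase. The low-mode treatment on that state has a barrier that comes to 19.2 kcal/mol above the complex of the two partners, in free energy (low modes after Grimme, 1 M) at ωB97M-V/def2-TZVP//B3LYP-D3(BJ)/def2-SVP in the gas phase.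

The geometries now stay fixed, and only the method for the energy changes. Side by side, the barrier in electronic energy above the complex of the two partners in the gas phase, always with the saddle point and the minima on both sides as optimised at B3LYP-D3(BJ)/def2-SVP, comes to 14.6 kcal/mol at B3LYP-D3(BJ)/def2-SVP, 17.2 kcal/mol at B3LYP-D3(BJ)/def2-TZVP, 15.8 kcal/mol at M06-2X/6-31G(d), 12.7 kcal/mol at PBE0-D3(BJ)/def2-SVP and 17.4 kcal/mol at ωB97M-V/def2-TZVP. Each level can also be set beside the level of the geometry itself. First, set against B3LYP-D3(BJ)/def2-SVP, B3LYP-D3(BJ)/def2-TZVP//B3LYP-D3(BJ)/def2-SVP raises the barrier, counted from the complex of the two partners, by 2.6 kcal/mol; both barriers are in electronic energy in the gas phase. Next, set against B3LYP-D3(BJ)/def2-SVP, M06-2X/6-31G(d)//B3LYP-D3(BJ)/def2-SVP raises the barrier, counted from the complex of the two partners, by 1.2 kcal/mol; both barriers are in electronic energy in the gas phase. Finally, set against B3LYP-D3(BJ)/def2-SVP, PBE0-D3(BJ)/def2-SVP//B3LYP-D3(BJ)/def2-SVP lowers the barrier, counted from the complex of the two partners, by 1.9 kcal/mol; both barriers are in electronic energy in the gas phase.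

The step leads to `C1=C(C2OCCO2)[C@H]2CCCN2O1`, a bicycle of two five-membered rings that share a bond. The path shows a -43.3 kcal/mol reaction energy between the minima at the two ends of the path, in electronic energy at B3LYP-D3(BJ)/def2-SVP in the gas phase. It ends with a -45.6 kcal/mol reaction energy between the minima at the two ends of the path, in electronic energy at ωB97M-V/def2-TZVP//B3LYP-D3(BJ)/def2-SVP in the gas phase.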